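The reactant `CCC[C:6]1=[CH:9][C@:7](C)([C:5](C)=O)[CH:3]=[CH:8]1` carries three groups on a five-membered carbon ring: a propyl chain, a methyl group and an acetyl group. C7 is the one saturated ring carbon, and it bears both the methyl group and the acetyl group, whose carbonyl carbon is C5. Its neighbour C9 bears a hydrogen and is double-bonded to C6, which holds the propyl chain. On the other side of C7 stand C3 and C8, each with a hydrogen and joined by the second double bond of the ring. The product is `CCC[C:6]1=[CH:8][CH:3]=[C:7](C)[C@H:9]1[C:5](C)=O`: the acetyl group stands on C9, and C7 keeps the methyl group alone. So C5-C7 breaks and the new bond C5-C9 forms. C7-C3 and C6-C8 each rise to a double bond, while C9-C6 and C8-C3 each drop to a single bond.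

The step drawn here, read from left to right, is a [1,5]-sigmatropic shift of an acyl group around a cyclopentadiene ring.

The forecaster pictured a transition state with the carbonyl carbon bridging C7 and C9. It reasoned that the carbonyl group would take up electron density from the ring. It judged that this would make an acyl group a better migrating group than a simple alkyl group. At the far end of the step, the forecaster reasoned that alkyl groups on double bonds would stabilise the product, which would carry two such carbons against one in the reactant. It concluded that the step should run downhill.

How high is the climb? Unless something else is named, barriers are counted from the reactant at its lowest located minimum and given in electronic energy, in the gas phase, at ωB97M-V/def2-TZVP//B3LYP-D3(BJ)/def2-SVP. The calculation gives a 29.5 kcal/mol barrier at ωB97M-V/def2-TZVP//B3LYP-D3(BJ)/def2-SVP in the gas phase, in electronic energy, above the reactant at its lowest located minimum. The blind forecast of 23.0 kcal/mol for the barrier in electronic energy above the reactant at its lowest located minimum at ωB97M-V/def2-TZVP//B3LYP-D3(BJ)/def2-SVP in the gas phase turned out 6.5 kcal/mol too low.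

Next comes a 28.5 kcal/mol barrier at ωB97M-V/def2-TZVP//B3LYP-D3(BJ)/def2-SVP in the gas phase, in electronic energy with zero-point energy, above the reactant at its lowest located minimum. Then stands a 28.3 kcal/mol barrier at ωB97M-V/def2-TZVP//B3LYP-D3(BJ)/def2-SVP in the gas phase, in enthalpy, above the reactant at its lowest located minimum. Free energy is the kind I reach for, and here the calculation has a 29.4 kcal/mol barrier at ωB97M-V/def2-TZVP//B3LYP-D3(BJ)/def2-SVP in the gas phase, in free energy (harmonic, 1 atm), above the reactant at its lowest located minimum.

The treatment of low modes after Grimme gives each vibration an entropy between that of a harmonic oscillator and that of a free rotor, closer to the rotor the softer the vibration, while zero-point energy and enthalpy stay harmonic. That treatment brings a 28.9 kcal/mol barrier at ωB97M-V/def2-TZVP//B3LYP-D3(BJ)/def2-SVP in the gas phase, in free energy (low modes after Grimme, 1 atm), above the reactant at its lowest located minimum. Written for the other standard state, the two free energies are a 29.4 kcal/mol barrier at ωB97M-V/def2-TZVP//B3LYP-D3(BJ)/def2-SVP in the gas phase, in free energy (harmonic, 1 M), above the reactant at its lowest located minimum and a 28.9 kcal/mol barrier at ωB97M-V/def2-TZVP//B3LYP-D3(BJ)/def2-SVP in the gas phase, in free energy (low modes after Grimme, 1 M), above the reactant at its lowest located minimum.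

The step ends with a -3.2 kcal/mol reaction energy at ωB97M-V/def2-TZVP//B3LYP-D3(BJ)/def2-SVP in the gas phase, in electronic energy, between the minima at the two ends of the path. The path also carries a -5.0 kcal/mol reaction energy at B3LYP-D3(BJ)/def2-SVP in the gas phase, in electronic energy, between the minima at the two ends of the path. The product stands at a -1.9 kcal/mol reaction energy at ωB97M-V/def2-TZVP//B3LYP-D3(BJ)/def2-SVP in the gas phase, in electronic energy, between the reactant and the product, each at its lowest located minimum. The blind forecast of -4.0 kcal/mol for the reaction energy in electronic energy between the reactant and the product, each at its lowest located minimum at ωB97M-V/def2-TZVP//B3LYP-D3(BJ)/def2-SVP in the gas phase turned out 2.1 kcal/mol too low.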